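`C#C[C:6]#[C:2][C@H:1]1CO1`

Student: How high is the barrier for this hydrogen shift, and how does the number move when the level of theory changes?

Begin with the bonds. C1-H1 breaks and C2-H1 forms. That is the whole list of bonds made and broken, so the step is the move of one hydrogen from a carbon to its neighbour.

Now look at where these atoms sit. In the reactant `C#C[C:6]#[C:2][C@H:1]1CO1`, C1 is a carbon of the three-membered ring that holds the oxygen, and it carries H1. C2 is joined directly to C1 and is triply bonded to C6, which in turn bears the terminal alkyne. In the product `C#C[C-:6]=[CH:2][C:1]1=[O+]C1`, the former H1 stands on C2. The drawing puts a negative formal charge on C6 and a positive one on the ring oxygen, which is now doubly bonded to C1. The triple bond C6-C2 drops to a double bond.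

At the saddle point the reacting atoms C1, C2 and H1 form a ring of three atoms.

What remains open can only be answered with energies. How high is the climb from the reactant to this saddle point? What do the other levels give for it? Before any number, the convention: the level is B3LYP-D3(BJ)/def2-SVP in the gas phase and the energies are given in electronic energy, unless something else is named; a barrier is counted from the minimum at the reactant end of the path.

The saddle point and the minima on both sides were optimised once, and every other level is a single point on those structures. For the climb, the calculation shows that with the saddle point and the minima on both sides kept as optimised at B3LYP-D3(BJ)/def2-SVP, the barrier in electronic energy above the minimum at the reactant end of the path in the gas phase comes to 75.3 kcal/mol at B3LYP/def2-SVP, 79.5 kcal/mol at ωB97M-V/def2-TZVP and 75.2 kcal/mol at B3LYP-D3(BJ)/def2-SVP.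

A second question concerns the two ends of the path. With the functional taken alone, the calculation gives a reaction energy of 41.8 kcal/mol in electronic energy between the minima at the two ends of the path at B3LYP/def2-SVP//B3LYP-D3(BJ)/def2-SVP in the gas phase. The other functional gives a reaction energy of 42.2 kcal/mol in electronic energy between the minima at the two ends of the path at ωB97M-V/def2-TZVP//B3LYP-D3(BJ)/def2-SVP in the gas phase. The level of the geometry itself gives a reaction energy of 41.4 kcal/mol in electronic energy between the minima at the two ends of the path at B3LYP-D3(BJ)/def2-SVP in the gas phase.

Now the shifts of the barrier, in the same order of levels. By the calculation, going from B3LYP-D3(BJ)/def2-SVP to B3LYP/def2-SVP//B3LYP-D3(BJ)/def2-SVP, in electronic energy in the gas phase, moves the barrier, counted from the minimum at the reactant end of the path, by 0.2 kcal/mol, which counts as about the same. For the second single point, going from B3LYP-D3(BJ)/def2-SVP to ωB97M-V/def2-TZVP//B3LYP-D3(BJ)/def2-SVP, in electronic energy in the gas phase, raises the barrier, counted from the minimum at the reactant end of the path, by 4.4 kcal/mol.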